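`COC(OC)/[CH:8]=[S+:2]/[O-:6].FC(F)(F)[C:9]#[CH:7]`

Five atoms make up the ring in which the bonds change: C8, S2, O6, C9 and C7, in the step `COC(OC)/[CH:8]=[S+:2]/[O-:6].FC(F)(F)[C:9]#[CH:7]>>COC(OC)[C@H:8]1[S:2][O:6][C:9](C(F)(F)F)=[CH:7]1`. As drawn, from left to right, this step is a 1,3-dipolar cycloaddition of a sulfine (a thiocarbonyl oxide) to an alkyne.

In the sulfine `COC(/[CH:8]=[S+:2]/[O-:6])OC`, C8 carries one hydrogen and a carbon with two methoxy groups, and it is double-bonded to S2. S2 has a formal positive charge and holds O6, which has a formal negative charge. In the alkyne `[CH:7]#[C:9]C(F)(F)F`, C9 carries the trifluoromethyl group and C7 carries a hydrogen.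

Which bonds must change? Two bonds form, C8-C7 and O6-C9. C8-S2 drops to a single bond, and C7-C9 drops from a triple to a double bond. The product `COC(OC)[C@@H:8]1[CH:7]=[C:9](C(F)(F)F)[O:6][S:2]1` has a ring of five atoms: one sulfur, one oxygen and three carbons. In that ring, the trifluoromethyl group stands on C9, beside O6, and the carbon with the two methoxy groups stands on C8, beside S2.

How high is the saddle point of this step, and which number does the word barrier stand for? For a start, the level is ωB97M-V/def2-TZVP//B3LYP-D3(BJ)/def2-SVP in the gas phase and the energies are given in electronic energy, unless something else is named; a barrier is counted from the separated molecules. On that footing the step has a barrier in electronic energy above the separated molecules at ωB97M-V/def2-TZVP//B3LYP-D3(BJ)/def2-SVP in the gas phase that comes to 16.7 kcal/mol.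

What does zero-point energy give? With it, the step has a barrier in electronic energy with zero-point energy above the separated molecules at ωB97M-V/def2-TZVP//B3LYP-D3(BJ)/def2-SVP in the gas phase that comes to 17.8 kcal/mol.

And the enthalpy? Here the step has a barrier in enthalpy above the separated molecules at ωB97M-V/def2-TZVP//B3LYP-D3(BJ)/def2-SVP in the gas phase that comes to 17.4 kcal/mol.

What is the free energy of activation, and how high is it here? It is the difference between the transition state and the reactants at a given temperature and standard state, and it is the quantity that enters the rate constant. For this step the calculation gives a barrier in free energy (harmonic, 1 atm) above the separated molecules at ωB97M-V/def2-TZVP//B3LYP-D3(BJ)/def2-SVP in the gas phase that comes to 30.4 kcal/mol.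

What does the treatment of the low modes give? With the treatment after Grimme, the step has a barrier in free energy (low modes after Grimme, 1 atm) above the separated molecules at ωB97M-V/def2-TZVP//B3LYP-D3(BJ)/def2-SVP in the gas phase that comes to 31.2 kcal/mol.

And the standard state? The harmonic treatment now gives a barrier in free energy (harmonic, 1 M) above the separated molecules at ωB97M-V/def2-TZVP//B3LYP-D3(BJ)/def2-SVP in the gas phase that comes to 28.5 kcal/mol. The treatment after Grimme gives a barrier in free energy (low modes after Grimme, 1 M) above the separated molecules at ωB97M-V/def2-TZVP//B3LYP-D3(BJ)/def2-SVP in the gas phase that comes to 29.3 kcal/mol.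

What do other levels of theory give on the same geometries? With the saddle point and the minima on both sides kept as optimised at B3LYP-D3(BJ)/def2-SVP, the barrier in electronic energy above the separated molecules in the gas phase comes to 5.7 kcal/mol at B3LYP-D3(BJ)/def2-SVP, 15.2 kcal/mol at B3LYP-D3(BJ)/def2-TZVP, 10.2 kcal/mol at M06-2X/6-311+G(d,p), 7.6 kcal/mol at M06-2X/6-31G(d) and 16.7 kcal/mol at ωB97M-V/def2-TZVP.

How does each compare with the geometry's own level? To begin with, in electronic energy in the gas phase, the change from B3LYP-D3(BJ)/def2-SVP to B3LYP-D3(BJ)/def2-TZVP//B3LYP-D3(BJ)/def2-SVP raises the barrier, counted from the separated molecules, by 9.5 kcal/mol. Next, in electronic energy in the gas phase, the change from B3LYP-D3(BJ)/def2-SVP to M06-2X/6-311+G(d,p)//B3LYP-D3(BJ)/def2-SVP raises the barrier, counted from the separated molecules, by 4.5 kcal/mol. Finally, in electronic energy in the gas phase, the change from B3LYP-D3(BJ)/def2-SVP to M06-2X/6-31G(d)//B3LYP-D3(BJ)/def2-SVP raises the barrier, counted from the separated molecules, by 1.9 kcal/mol.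

Where does the step lead?

The step has a -54.9 kcal/mol reaction energy in electronic energy between the minima at the two ends of the path at ωB97M-V/def2-TZVP//B3LYP-D3(BJ)/def2-SVP in the gas phase.

The path shows a -65.2 kcal/mol reaction energy in electronic energy between the minima at the two ends of the path at B3LYP-D3(BJ)/def2-SVP in the gas phase.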